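Study notes, reading off the drawing: `CN(C)C(=O)[C:8]1=[CH:1][CH:4]=[CH:10][CH2:2][S:9](=O)(=O)[CH2:7]1>>CN(C)C(=O)[C:8](/[CH:1]=[CH:4]\[CH:10]=[CH2:2])=[CH2:7].O=[S:9]=O`. The sulfur S9 carries two oxygens, and its two carbon neighbours, C2 and C7, are both methylene carbons. C7 is attached to C8, and C8 carries the dimethylamide group. The step drawn here, read from left to right, is a cheletropic loss of sulfur dioxide from a 2,7-dihydrothiepine 1,1-dioxide to a hexa-1,3,5-triene whose middle double bond is cis along the chain.

Left side, one molecule: a seven-membered ring of six carbons and one sulfur. Walking it from the sulfur gives S9, C2, C10, C4, C1, C8, C7 and back to S9, with double bonds at C4-C10 and C1-C8. Right side, two molecules: the open-chain triene and sulfur dioxide, which is S9 with its two oxygens. The triene's chain runs C7, C8, C1, C4, C10, C2, with a methylene carbon at each end. C8 bears no hydrogen on either side, while C1, C4 and C10 bear one each. Two bonds break, C2-S9 and C7-S9, and both belong to S9. C2-C10 rises to a double bond, as do C4-C1 and C8-C7. C10-C4 and C1-C8 each drop to a single bond.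

Both levels are run on one set of geometries, from B3LYP-D3(BJ)/def2-SVP; a reaction energy is the difference between the separate, relaxed molecules of the two sides; the comparison is of electronic energies in the gas phase. At B3LYP-D3(BJ)/def2-SVP this step's reaction energy is 14.9 kcal/mol; at B3LYP-D3(BJ)/def2-TZVP it is 16.2 kcal/mol; the shift is +1.3 kcal/mol. For this class (137 counted steps), the same change of level shifts the reaction energy by +3.2 kcal/mol in the median, by +1.7 kcal/mol to +3.9 kcal/mol in eight of ten; this step, one of those counted, lies under that span. For a further step in this class, its reaction energy at B3LYP-D3(BJ)/def2-SVP plus 3.2 kcal/mol stands for the one at B3LYP-D3(BJ)/def2-TZVP; the margin is 1.5 kcal/mol (how far the span above reaches from its median); it is the shift's spread that the margin measures: how near either level comes to the true value is another matter. For this step the rule yields 14.9 kcal/mol plus 3.2 kcal/mol, that is 18.1 kcal/mol, against 16.2 kcal/mol at B3LYP-D3(BJ)/def2-TZVP; the difference, 1.9 kcal/mol, is outside the margin.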